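In `CC[N-:5]/[N+:8](C)=[N:7]/C` an ethyl group sits on N5, the nitrogen with the negative charge, a methyl group sits on the positively charged middle nitrogen N8, and another methyl group sits on N7 at the other end. In `C1C[CH:6]=[CH:9]O1` a double bond joins C6 and C9. C9 carries the ring oxygen, C6 carries a ring methylene group, and both alkene carbons belong to one five-membered ring.

The step as drawn is `CC[N-:5]/[N+:8](C)=[N:7]/C.C1C[CH:6]=[CH:9]O1>>CC[N:5]1[N:8](C)[N:7](C)[C@H:9]2OCC[C@@H:6]12`. The step drawn here, read from left to right, is a 1,3-dipolar cycloaddition of an azimine to an alkene.

Which bonds must change? N7-C9 and N5-C6 are the two new bonds, so the oxygen-bearing carbon ends up on the methyl-bearing nitrogen N7. C9-C6 drops to a single bond, and N7-N8 drops to a single bond too. In the product a new five-membered ring of N5, N8, N7, C9 and C6 is fused to the oxygen ring. At the saddle point the reacting atoms form a ring of five atoms, and its shape is exo: the rest of the alkene's ring points away from N8.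

The saddle point and the minima on both sides were optimised at B3LYP-D3(BJ)/def2-SVP in gas phase. Every other level here is a single point on those geometries. How high is the barrier at the geometry's own level, and how far does the number differ at the others?

Unless something else is named, an energy here is an electronic energy at B3LYP-D3(BJ)/def2-SVP in the gas phase and a barrier is counted from the separated molecules. The step has a barrier of 18.4 kcal/mol at B3LYP-D3(BJ)/def2-SVP in the gas phase, in electronic energy, above the separated molecules. Its two sides stand apart by a -35.8 kcal/mol reaction energy at B3LYP-D3(BJ)/def2-SVP in the gas phase, in electronic energy, between the separate, relaxed molecules of the two sides.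

What does B3LYP/def2-SVP make of these structures? This single point yields a barrier of 28.3 kcal/mol at B3LYP/def2-SVP//B3LYP-D3(BJ)/def2-SVP in the gas phase, in electronic energy, above the separated molecules. For the step as a whole it yields a -26.2 kcal/mol reaction energy at B3LYP/def2-SVP//B3LYP-D3(BJ)/def2-SVP in the gas phase, in electronic energy, between the separate, relaxed molecules of the two sides. From B3LYP-D3(BJ)/def2-SVP to B3LYP/def2-SVP//B3LYP-D3(BJ)/def2-SVP the barrier, counted from the separated molecules, rises by 9.9 kcal/mol; both barriers are in electronic energy in the gas phase.

The next question changes the basis set: what comes out at B3LYP/6-31G(d)? The calculation gives a barrier of 28.4 kcal/mol at B3LYP/6-31G(d)//B3LYP-D3(BJ)/def2-SVP in the gas phase, in electronic energy, above the separated molecules. The two sides of the step are separated by a -25.1 kcal/mol reaction energy at B3LYP/6-31G(d)//B3LYP-D3(BJ)/def2-SVP in the gas phase, in electronic energy, between the separate, relaxed molecules of the two sides. From B3LYP-D3(BJ)/def2-SVP to B3LYP/6-31G(d)//B3LYP-D3(BJ)/def2-SVP the barrier, counted from the separated molecules, rises by 10.0 kcal/mol; both barriers are in electronic energy in the gas phase.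

Now another functional enters, ωB97X-D/def2-SVP. What does it assign to the step? The saddle point now stands at a barrier of 21.5 kcal/mol at ωB97X-D/def2-SVP//B3LYP-D3(BJ)/def2-SVP in the gas phase, in electronic energy, above the separated molecules. The product side comes with a -44.2 kcal/mol reaction energy at ωB97X-D/def2-SVP//B3LYP-D3(BJ)/def2-SVP in the gas phase, in electronic energy, between the separate, relaxed molecules of the two sides. From B3LYP-D3(BJ)/def2-SVP to ωB97X-D/def2-SVP//B3LYP-D3(BJ)/def2-SVP the barrier, counted from the separated molecules, rises by 3.1 kcal/mol; both barriers are in electronic energy in the gas phase.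

One level remains, ωB97M-V/def2-TZVP, and what does it give? The computed result is a barrier of 23.9 kcal/mol at ωB97M-V/def2-TZVP//B3LYP-D3(BJ)/def2-SVP in the gas phase, in electronic energy, above the separated molecules. Beside it stands a -38.4 kcal/mol reaction energy at ωB97M-V/def2-TZVP//B3LYP-D3(BJ)/def2-SVP in the gas phase, in electronic energy, between the separate, relaxed molecules of the two sides. From B3LYP-D3(BJ)/def2-SVP to ωB97M-V/def2-TZVP//B3LYP-D3(BJ)/def2-SVP the barrier, counted from the separated molecules, rises by 5.5 kcal/mol; both barriers are in electronic energy in the gas phase.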